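Notes to self on the cyano shift in `C=C(C)[C:8](N)([C:4]#N)[C-:7]=[NH2+:3]>>C=C(C)/[C:8](N)=[C:7](/[C:4]#N)[NH2:3]`. What the forecaster could see: the two drawn structures, the list of bonds that change, the level and medium, and the questions asked. What it could see nothing of: any energy, any length, any bond order from the calculation.

Reading the structures myself. The reactant is `C=C(C)[C:8](N)([C:4]#N)[C-:7]=[NH2+:3]`. C8 is a quaternary carbon carrying an amino group, the isopropenyl group, the cyano carbon C4 and the neighbour C7. C7 is drawn with a formal negative charge and a double bond to N3, which is drawn with a formal positive charge. In the product `C=C(C)/[C:8](N)=[C:7](/[C:4]#N)[NH2:3]` the cyano group sits on C7, and the formal charges are gone. So C7-C4 forms and C8-C4 breaks. C7-C8 rises to a double bond, and C7-N3 drops to a single bond. The three reacting carbons C7, C8 and C4 make up a ring of three atoms at the transition state.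

Now the forecast. The forecaster reasoned that C7 would be strongly nucleophilic and that C4 would be electrophilic. It pictured C7 attacking C4 from inside the angle at C8, which should give a bridged arrangement with C4 bound to both carbons. The forecaster thought that the loss of charge separation and the conjugated product should make the step strongly downhill. From that it inferred that the transition state should sit early. The new bond to C7 was expected to be still long there, and the old bond to C8 was expected to be only a little stretched. The forecaster argued that the amino group on C8 would steady the positive character building up on that carbon. It thought that the nitrile would migrate readily, since its pi system could take up density from C7. The forecaster concluded that the climb should be moderate.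

Then the calculation, geometry ahead of energies. It finds the old bond starting from C8-C4 at 1.49 Å at the reactant end of the path, and the new bond ending as C7-C4 at 1.43 Å at the product end of the path. At the saddle point it gives lengths of 1.71 Å for C7-C4 and 1.64 Å for C8-C4 at the transition state. The mode that carries the system over the top has a single imaginary frequency of 549i cm-1, and C7-C4 makes up 72% of the stretching of the two forming and breaking bonds in the imaginary mode. As to the course of the path, along the path the bonds change in one stage.

For the electronic side I need a convention: charges are IAO charges and bond orders are Wiberg bond orders in the IAO basis, at B3LYP-D3(BJ)/def2-SVP. The calculation gives a C7-C4 bond order of 0.57 at the transition state and a C8-C4 bond order of 0.66. The two flanking bonds come with a C7-C8 bond order of 1.11 and a C7-N3 bond order of 1.37. In terms of progress, on average the two forming and breaking bonds stand at 42% of their change in bond order. The charges on the carbon that gives up the cyano group are a charge of 0.09 e on C8 at the reactant end of the path and a charge of 0.15 e on C8 at the transition state.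

Energies next, and their convention comes with them: the level is ωB97M-V/def2-TZVP//B3LYP-D3(BJ)/def2-SVP in the gas phase and the energies are given in electronic energy, unless something else is named; a barrier is counted from the minimum at the reactant end of the path. The calculation gives a reaction energy of -37.2 kcal/mol in electronic energy between the minima at the two ends of the path at ωB97M-V/def2-TZVP//B3LYP-D3(BJ)/def2-SVP in the gas phase. For the climb I keep all three functionals side by side: on this one geometry the barrier in electronic energy above the minimum at the reactant end of the path in the gas phase comes to 22.3 kcal/mol at B3LYP-D3(BJ)/def2-SVP, 25.9 kcal/mol at M06-2X/def2-TZVP and 27.6 kcal/mol at ωB97M-V/def2-TZVP.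

Verdicts, item by item. On the new bond: the blind forecast of 2.05 Å for C7-C4 at the transition state came out 0.34 Å too long. On the old bond: the forecast of 1.80 Å for C8-C4 came out 0.16 Å too long. On where the saddle point sits along the path: the blind forecast that the transition state would be early does not hold: the transition state is central. On the height of the climb: the blind forecast of 14.0 kcal/mol for the barrier in electronic energy above the minimum at the reactant end of the path at ωB97M-V/def2-TZVP//B3LYP-D3(BJ)/def2-SVP in the gas phase came out 13.6 kcal/mol too low.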